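Here is what you have in front of you: `[n:8]1cnc(N)c2c1n(c(O)n2)[C@H](CCCCCC)[C@H](C)O.C[CH2:6][Br:1]>>[C@H](CCCCCC)(n1c2[n+:8](cnc(N)c2nc1O)[CH2:6]C)[C@@H](O)C.[Br-:1]`. The forecaster reasoned straight away that a neutral pair would become a charge-separated pair, with N8 attacking C6 from the back and bromide leaving. What happens here is an SN2 attack on an alkyl halide by the ring nitrogen of a pyridine-type ring.

What would that cost? The forecaster assumed that the separating charges would be expensive. And how good is the attacking atom? The forecaster judged N8 a fairly good nucleophile. It reasoned that the amino group and the hydroxyl on the five-membered ring would feed electron density into the ring system. What pushes against that? The branched chain beside N8 was expected to add to the cost. The methyl group on C6 should add to it as well.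

Was any relief in sight? The forecaster pictured the side-chain hydroxyl group swinging toward the departing bromine to ease the growing bromide. The ring system should also help to spread the positive charge. Do you see the item still missing from the bill? The forecaster reasoned that bringing two separated molecules together would add free energy on top of the electronic barrier.

And the geometry of the saddle point? The forecaster reasoned that charge separation would pay off only once the bromide was pulled well away. C6-Br1 should therefore be stretched far past its normal length. The forecaster argued that N8-C6 should be fairly short, since the forming bond would have to make up for the costly separation of charge.

Now put the structures aside and turn to the calculation. The neural network potential OrbMol v2 produced both geometries and energies. Gas-phase free energy (298 K and 1 atm, Grimme's treatment of low modes) is meant, counted from the separated molecules, except where stated.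

What is the barrier, then? For this step the computation finds a 37.3 kcal/mol barrier. The blind guess of 36.0 kcal/mol for the barrier was 1.3 kcal/mol too low. The path was traced from a single starting conformer.

Next, the two bonds that change. GFN2-xTB yielded charges and Wiberg bond orders. How far has each one changed at the transition state? There you find N8-C6 with a bond order of 0.34 in the transition state and C6-Br1 with a bond order of 0.50.

Take the bond that breaks. The bromoethane carries C6-Br1 measuring 1.96 Å at the reactant end. The computed saddle point has C6-Br1 measuring 2.55 Å at the saddle. The guess of 2.60 Å for C6-Br1 was 0.05 Å too long.

Now the bond that forms. In the product you have N8-C6 of length 1.49 Å at the path's product end. The saddle point shows N8-C6 measuring 2.02 Å in the transition state. The forecast of 2.00 Å for N8-C6 turned out 0.02 Å too short. The potential was trained to match ωB97M-V in def2-TZVPD.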